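`C/[N+:6]([CH2-:8])=[CH:9]\C#N.C/[CH:4]=[CH:5]/[N+](=O)[O-]>>C[N:6]1[CH2:8][C@@H:4](C)[C@H:5]([N+](=O)[O-])[C@@H:9]1C#N`

`C/[N+:6]([CH2-:8])=[CH:9]\C#N.C/[CH:4]=[CH:5]/C#N>>C[N:6]1[CH2:8][C@H:4](C)[C@@H:5](C#N)[C@H:9]1C#N`

One class holds both reactions shown: taken from left to right as drawn, either one is a 1,3-dipolar cycloaddition of an azomethine ylide to an alkene.

One group is changed between the two structures: the nitro member has a nitro group on C5 where the cyano member has a cyano group. The left-hand side of each reaction holds two molecules. One is the azomethine ylide, the same in both members: a methylene end C8 carrying the negative charge, N6 carrying the positive charge and a methyl group, and C9 carrying a cyano group and joined to N6 by a double bond. The other is an alkene with the double bond C5-C4, a methyl group on C4 and the changed group on C5. The right-hand side of each reaction is one molecule, a ring of five atoms with one nitrogen and no formal charge on the ring. Two bonds are new there: C9-C5 and C8-C4 close the ring. C5-C4 drops to a single bond, and the carbon-nitrogen double bond of the ylide is gone, with a single bond standing in its place. The changed group sits directly on C5 on both sides: it stands on an atom whose bonds change, as C5 is one end of the new bond C9-C5 and one end of C5-C4.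

Lower means further towards the negative; at 1.0 kcal/mol or less apart, two reaction energies are too close to call; the reaction energies compared come from the single level B3LYP-D3(BJ)/def2-SVP, for the gas phase; right-hand side less left-hand side, taken between the separate, relaxed molecules of the two sides: that is either member's reaction energy; reactants and products keep the structures optimised at B3LYP-D3(BJ)/def2-SVP, where their harmonic frequencies are computed as well; the conditions behind a free energy are an ideal gas at 1 atm for each molecule, and 298.15 K; a product that is one molecule has less free motion than the two reactants had, and only the free energy counts that loss of entropy.

Taken in electronic energy, the reaction energy is -54.5 kcal/mol in the nitro member's case and -51.8 kcal/mol in the cyano member's; the difference comes to 2.7 kcal/mol, and the lower value belongs to the nitro member.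

In free energy, -35.6 kcal/mol is computed as the reaction energy of the nitro member, -33.4 kcal/mol as that of the cyano member; the nitro member's reaction energy is the lower of the two, by 2.2 kcal/mol.

The cyano member's reaction energy less the nitro member's equals the energy of an exchange on paper, in which the cyano member's reaction runs forwards and the nitro member's backwards.

The shifts from electronic energy to free energy are +18.9 kcal/mol (the nitro member) and +18.4 kcal/mol (the cyano member); the difference was +2.7 kcal/mol and becomes +2.2 kcal/mol: a change of 0.5 kcal/mol.

Within the class (381 counted pairs from 354 reactions), one reaction energy shifts by 18.6 kcal/mol and a pair's difference by 0.5 kcal/mol (median sizes); in eight pairs out of ten the difference changes by 1.0 kcal/mol at most; a lower member is named in electronic energy in 298 pairs; in free energy that member stays lower in 278, gives way in none, and the call is too close in 20; that count includes this pair.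

Looking ahead to the next pair of this class, no correction is applied: the difference in electronic energy is taken over in free energy, and eight times out of ten that misses by 1.0 kcal/mol or less; of the 298 ranked pairs the ranking survives in 278; the 0.5 kcal/mol of a difference compares with 18.6 kcal/mol for a reaction energy on its own: at least double; the accuracy of the harmonic treatment is not what these counts test.

This pair's own difference changes by 0.5 kcal/mol between the two settings, within the rule's 1.0 kcal/mol; the ranking is the same both times: the nitro member lies lower in electronic energy and in free energy.

How often such an estimate holds was counted on some computed cases of the class; for further cases it may hold less often.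

On the same geometries the more reliable ωB97M-V/def2-TZVP gives electronic reaction energies of -61.9 kcal/mol for the nitro member and -60.3 kcal/mol for the cyano member.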